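`O=[C:7]=[CH:6]F.N#Cc1cccc([CH:1]=[O:8])c1>>N#Cc1cccc([C@H:1]2[C@@H:6](F)[C:7](=O)[O:8]2)c1`

`O=[C:7]=[CH:6]Cl.N#Cc1cccc([CH:1]=[O:8])c1>>N#Cc1cccc([C@@H:1]2[C@H:6](Cl)[C:7](=O)[O:8]2)c1`

The pair shown is made of two reactions of a single class: from left to right as drawn, a [2+2] cycloaddition of a ketene with a carbonyl compound to a beta-lactone each time.

The halogen is the single change between the two drawings: fluorine in the fluoro member, chlorine in the chloro member. On the left-hand side of each reaction stand two separate molecules. One is a ketene carrying that halogen, with C7 double-bonded to C6 and to its own oxygen. The other, shared by both members, is a benzaldehyde with a cyano group in the meta position on the ring; C1 is its aldehyde carbon and O8 its aldehyde oxygen. On the right-hand side of each reaction stands one molecule, a beta-lactone with a four-membered ring. That ring is made up of C1, C6, C7 and O8. Both members make and lose the same bonds, so one account does for the pair. The right-hand side has two bonds that the left-hand side lacks: C6-C1 forms and C7-O8 forms. C6-C7 drops to a single bond, and C1-O8 drops to a single bond. The halogen sits directly on C6, an atom whose bonds change, on both sides: on the left-hand side at the end carbon of the ketene, on the right-hand side at the ring carbon bonded to C1 and C7.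

For both members the reaction energy is taken between the separate, relaxed molecules of the two sides, right-hand side less left-hand side; lower means more negative or less positive, and a lower member is named only where the two differ by more than 1.0 kcal/mol; the four numbers rest on the structures optimised at B3LYP-D3(BJ)/def2-SVP; what is compared throughout is the electronic reaction energy in the gas phase. At B3LYP/def2-SVP, -35.2 kcal/mol is computed as the reaction energy of the fluoro member, -27.1 kcal/mol as that of the chloro member; the difference comes to 8.1 kcal/mol, and the lower value belongs to the fluoro member. The fluoro member has a reaction energy of -39.8 kcal/mol at B3LYP-D3(BJ)/def2-SVP, the chloro member one of -33.3 kcal/mol; the two differ by 6.5 kcal/mol, with the fluoro member the lower. Run the chloro member's reaction forwards and the fluoro member's backwards, on paper: the energy of that exchange is the chloro member's reaction energy less the fluoro member's. From B3LYP/def2-SVP to B3LYP-D3(BJ)/def2-SVP, -4.6 kcal/mol is the shift of the fluoro member's reaction energy and -6.2 kcal/mol that of the chloro member's; the difference between the two changes by 1.6 kcal/mol, from +8.1 kcal/mol to +6.5 kcal/mol. Within the class (461 counted pairs from 357 reactions), this change of level shifts a reaction energy by 5.4 kcal/mol and the difference within a pair by 0.9 kcal/mol, median sizes; in eight pairs out of ten the difference changes by at most 1.5 kcal/mol; a lower member can be named at B3LYP/def2-SVP in 396 pairs: at B3LYP-D3(BJ)/def2-SVP the same member is lower in 379, the other in none, and the call is too close in 17; this pair is part of that count. For one more pair from the class, no correction is applied: the difference at B3LYP/def2-SVP is taken over at B3LYP-D3(BJ)/def2-SVP, and eight times out of ten that misses by 1.5 kcal/mol or less; the lower member stays the lower in 379 of 396 pairs that can be ranked; the 0.9 kcal/mol of a difference compares with 5.4 kcal/mol for a reaction energy on its own: at least double; whether either level is right in itself, these counts do not say. Held against that rule, this pair's difference changes by 1.6 kcal/mol, outside the rule's 1.5 kcal/mol; the ranking is the same both times: the fluoro member lies lower at B3LYP/def2-SVP and at B3LYP-D3(BJ)/def2-SVP.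

How often such an estimate holds was counted on some computed cases of the class; for further cases it may hold less often.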